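Start with the groups at the reacting atoms, straight off the drawing: `CN(C)C(=O)[C:3](/[CH:5]=[CH:4]\[CH:6]=[CH:2]\C)=[C:8]=O>>CN(C)C(=O)[C:3]1=[CH:5][CH:4]=[CH:6][C@H:2](C)[C:8]1=O`. As drawn, from left to right, this step is a six-electron ring closure of a dienylketene to a cyclohexa-2,4-dienone. The left side is a single open-chain molecule, a ketene with its central carbon at C8. A dimethylamide group sits on C3, right next to C8. At the other end of the chain stands C2, which carries a methyl group and a hydrogen. Between C3 and C2 the chain runs through C5, C4 and C6, drawn with double bonds between C5 and C4 and between C6 and C2. The right side is again a single molecule, a six-membered ketone ring built from C3, C5, C4, C6, C2 and C8, with the carbonyl at C8. C8-C2 is the new bond, and it closes that ring. Nothing leaves the molecule, and no bond is lost outright as drawn. C3-C5 rises to a double bond. C4-C6 rises to a double bond. C8-C3 drops to a single bond. C5-C4 drops to a single bond. C6-C2 drops to a single bond. On the right, C2 is a saturated ring carbon and a stereocentre, drawn with one configuration. The carbonyl carbon C8 now has the methyl-bearing C2 on one side and the amide-bearing C3 on the other. In this class one molecule becomes another; a reaction energy here is the product side's energy less the reactant side's, taken between the reactant and the product, each at its lowest located minimum; everything here is at B3LYP-D3(BJ)/def2-SVP in the gas phase, the geometries and harmonic frequencies too; each species counts as an ideal gas at 1 atm, 298.15 K. In electronic energy the reaction energy is -22.9 kcal/mol, in free energy -19.2 kcal/mol: this step's correction comes to +3.7 kcal/mol. The correction splits into +0.9 kcal/mol from zero-point energy and thermal enthalpy and +2.8 kcal/mol from the entropy term. Over 14,077 computed steps of every class in which one molecule becomes another (up to 26 non-hydrogen atoms), the corrections have their median at 0.0 kcal/mol; -1.7 kcal/mol to +2.8 kcal/mol holds four in five; without a class to go by, the estimate is the electronic reaction energy itself, give or take 2.8 kcal/mol. Narrowed to this class (127 counted steps) the median correction is +3.4 kcal/mol and four in five fall between +2.6 kcal/mol and +4.3 kcal/mol; this step lies inside that range. The finer rule puts the reaction energy in free energy of a further step of the class at its electronic reaction energy plus 3.4 kcal/mol, margin 0.9 kcal/mol, that range's farthest reach from its median; neither margin says how accurate a reaction energy is at this level: each measures the spread of the correction. Here the rule by the count of molecules leaves -22.9 kcal/mol as it stands, and the calculation gives -19.2 kcal/mol: a gap of 3.7 kcal/mol, outside that rule's margin of 2.8 kcal/mol. With the class known, -22.9 kcal/mol plus 3.4 kcal/mol comes to -19.5 kcal/mol, which leaves 0.3 kcal/mol to the computed -19.2 kcal/mol, inside the class's margin of 0.9 kcal/mol; the nearer estimate is the class's.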